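The bonds to watch in `C[C@@H](O)[C@H]1C(=O)N2C(C(=O)O)=C(S[C@H]3C[C@@H](COc4ccccc4)[N:7](CCC[CH2:4][Br:6])C3)[C@H](C)[C@H]12>>C[C@@H](O)[C@H]1C(=O)N2C(C(=O)O)=C(S[C@H]3C[C@@H](COc4ccccc4)[N+:7]4(CCC[CH2:4]4)C3)[C@H](C)[C@H]12.[Br-:6]` are N7-C4, which forms, and C4-Br6, which breaks. Both changing bonds meet at C4. What happens here is a displacement of bromide by an amine of the same chain, which closes a ring.

What sits on the reacting atoms? A five-membered ring hangs on the sulfur, and its one nitrogen is the amine. That nitrogen is N7, and it bears three carbons: two of the ring and the chain. On one of its ring neighbours stands the phenoxymethyl group. C4 is a methylene carbon at the far end of the chain, bearing Br6, and three further methylene groups link it to N7. The rest of the molecule, the fused core with its lactam carbonyl, carboxylic acid and hydroxyl group, is drawn the same on both sides.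

What do the two sides look like? In the product, the new ring has five members. N7 carries a positive formal charge there and is bonded to four carbons, and Br6 is a separate bromide anion.

How long is the bond that has to go? The reactant has C4-Br6 measuring 1.96 Å at the reactant end. And how do the two changing bonds look at the saddle point? The optimised structure has lengths of 2.02 Å for N7-C4 and 2.51 Å for C4-Br6 at the saddle. The product has N7-C4 of length 1.51 Å at the product end.

How far has each bond changed at the saddle point? For this question, Wiberg bond orders are those of GFN2-xTB. The computation finds a bond order of 0.34 for N7-C4 at the saddle and a bond order of 0.55 for C4-Br6.

How high is the barrier, and where does the step finish? Both geometries and energies were computed with a neural network potential named OrbMol v2. Numbers mean gas-phase free energy (1 atm, 298 K, low modes after Grimme), counted from the minimum on the reactant side, if nothing else is said. The calculation gives the step a barrier of 28.9 kcal/mol. The two sides are separated by a reaction energy of 11.3 kcal/mol, from start to end of the path, where the products lie together as an ion pair. The path began from a single starting conformer. The potential was trained to match ωB97M-V/def2-TZVPD. The reaction energy is uphill only because nothing solvates the ions in the gas phase: in a polar solvent such a ring closure runs downhill, to the ammonium salt.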